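Which bonds, named by their atom labels, have to be made and broken in `[H]/N=[C-:4]\[NH+:9]=[N:8]/C.[CH4:5]>>[H]/N=[C:4](\[NH:9][NH:8]C)[CH3:5]`, and what correction does the barrier of this step carry? The steps of one class all share one pattern of changing bonds between the same elements; in this step a carbon-carbon bond forms, a hydrogen-nitrogen bond forms, a carbon-hydrogen bond breaks and a nitrogen-nitrogen double bond becomes a single bond; the members are steps that start from two molecules, taken from a public data set and computed anew. In the steps of one class the same bonds change and the same ones share an atom; the members have at most 9 non-hydrogen atoms.

The bond to break lies in methane, `[CH4:5]`, where C5 bears four hydrogens: C5-H5 breaks. The other partner, `[H]/N=[C-:4]\[NH+:9]=[N:8]/C`, is an open chain. Its terminal nitrogen bears one hydrogen and is joined by a double bond to C4, and C4 carries a formal negative charge and has N9 as its one other neighbour. N9 bears one hydrogen and a formal positive charge, and it is joined by a double bond to N8, which bears a methyl group and no hydrogen. C4 and N8 are both bonded to N9, so the two reacting atoms of this partner stand at the ends of a three-atom unit. Two bonds form across that unit: C5-C4 forms at one end and N8-H5 forms at the other, while N9-N8 drops to a single bond. The product, `[H]/N=[C:4](\[NH:9][NH:8]C)[CH3:5]`, is neutral as drawn: C4 now bears a methyl group built on C5, and N8 bears the former H5 beside its own methyl group.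

One level throughout, B3LYP-D3(BJ)/def2-SVP, gas phase, geometries and harmonic frequencies included; in this class two molecules meet at the saddle point; each barrier is taken from the separated molecules. To the electronic barrier is added the change in zero-point energy, the energy that a molecule's vibrations keep even at absolute zero. This step's barrier: 22.0 kcal/mol in electronic energy, 21.7 kcal/mol with zero-point energy; the correction is -0.3 kcal/mol. 36 of this class's steps give a median correction of -1.1 kcal/mol; their middle four fifths span -2.0 kcal/mol to -0.4 kcal/mol; the step told here lies over that range. An estimate for a further step of the class: its electronic barrier with 1.1 kcal/mol taken off, give or take 0.9 kcal/mol; at least four counted steps in five bear that out. 22.0 kcal/mol less 1.1 kcal/mol leaves 20.9 kcal/mol; computed: 21.7 kcal/mol; the gap, 0.8 kcal/mol, lies inside the margin; the margin is the longer of that range's two sides from the median, so a step beyond the end nearer the median can still lie inside it.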